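`N#C[c:1]1[cH:8][cH:5]o[cH:2]1.N/C(=[O+]\[B-](Cl)(Cl)Cl)[CH:3]=[CH2:9]`

Student: When the furan ring and the alkene of the boron-bound amide join up, what happens to the two new carbon-carbon bonds along the way?

Tutor: Start with the bonds. C5-C3 forms and C2-C9 forms, and nothing in the drawing is broken outright. Within the furan ring, C5-C8 drops to a single bond, C1-C2 drops to a single bond, and C8-C1 rises to a double bond. In the alkene, C3-C9 drops to a single bond.

Now the molecules. The furan is `N#C[c:1]1[cH:8][cH:5]o[cH:2]1`. C2 and C5 are the two ring carbons next to the ring oxygen, and the cyano group stands on C1, the neighbour of C2. Its partner is `N/C(=[O+]\[B-](Cl)(Cl)Cl)[CH:3]=[CH2:9]`. C9 is the methylene end of the alkene, and C3 carries the amide carbon, whose oxygen is bound to the boron with its three chlorine atoms. The product is `N#C[C:1]1=[CH:8][C@H:5]2O[C@@H:2]1[CH2:9][C@H:3]2/C(N)=[O+]/[B-](Cl)(Cl)Cl`, with an oxygen bridge between C2 and C5. At the transition state the reacting atoms form a ring of six atoms, and the arrangement is endo, with the acrylamide s-cis and the boron anti.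

The two ends of each partner are different in the drawing, which leaves several things open. Do the two new bonds close side by side, or one after the other? How high is the climb? Where do the atoms stand near the start of the stretch and near its end?

Two conventions come before any number. For the energies, barriers are counted from the complex of the two partners; unless something else is named they are given in electronic energy, in the gas phase, at B3LYP-D3(BJ)/def2-SVP. For the bonding, charges are IAO charges and bond orders are Wiberg bond orders in the IAO basis.

Look at the two gaps between the partners near the reactant end of the stretch, the one at the methylene carbon and the one at the carbon beside the amide. The computed path has a point there: 26% into the stretch of the path in which the bonds change, the electronic energy at B3LYP-D3(BJ)/def2-SVP in the gas phase stands at 11.7 kcal/mol above the complex of the two partners; C5-C3 is 2.71 Å long (bond order 0.08), C2-C9 is 2.22 Å long (0.23).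

The next thing to ask is the height of the top. The saddle point of the optimised path corresponds to a barrier of 17.1 kcal/mol in electronic energy above the complex of the two partners at B3LYP-D3(BJ)/def2-SVP in the gas phase. On the same geometries, a second calculation yields a barrier of 21.6 kcal/mol in electronic energy above the complex of the two partners at ωB97M-V/def2-TZVP//B3LYP-D3(BJ)/def2-SVP in the gas phase.

Then go on to the product end, and look again at the same two distances and their bond orders. In the calculation, 97% into the stretch of the path in which the bonds change, the electronic energy at B3LYP-D3(BJ)/def2-SVP in the gas phase stands at 4.0 kcal/mol above the complex of the two partners; C5-C3 is 1.80 Å long (bond order 0.78), C2-C9 is 1.58 Å long (0.94).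

That leaves your question about the sequence of the two closures, and here along the path C5-C3 lags behind C2-C9.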